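Look first at the reacting atoms of `C/[N:4]=[N+:7](\C)[N-:5]C(=O)C(F)F`. N4 carries a methyl group and is double-bonded to N7. N7 carries a second methyl group and the formal plus charge. N5 carries the formal minus charge and a difluoroacetyl group. Now look at `CC(=O)[C:8]#[CH:6]`: C8 bears an acetyl group, and C6 is the terminal alkyne carbon with its hydrogen.

Here is the step as drawn: `C/[N:4]=[N+:7](\C)[N-:5]C(=O)C(F)F.CC(=O)[C:8]#[CH:6]>>CC(=O)[C:8]1=[CH:6][N:5](C(=O)C(F)F)[N:7](C)[N:4]1C`.

As drawn, from left to right, this step is a 1,3-dipolar cycloaddition of an azimine to an alkyne.

What must change? N4-C8 forms and N5-C6 forms. N4-N7 drops to a single bond, and the triple bond C8-C6 becomes a double bond. The product holds a five-membered ring.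

What should you expect from these structures? The forecaster reasoned that a charge-separated dipole with a weak nitrogen-nitrogen pi system should react readily. It expected the ketone on the alkyne to narrow the frontier gap further. The forecaster expected the step to run downhill, with two strong carbon-nitrogen sigma bonds replacing one pi bond of the alkyne and the weak nitrogen-nitrogen pi bond.

So how high is the barrier? Before you can answer, you need a convention.

What follows is electronic energy at ωB97M-V/def2-TZVP on geometries from B3LYP-D3(BJ)/def2-SVP in the gas phase wherever nothing else is named, with each barrier counted from the separated molecules.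

The calculation gives a barrier of 6.6 kcal/mol in electronic energy above the separated molecules at ωB97M-V/def2-TZVP//B3LYP-D3(BJ)/def2-SVP in the gas phase.

The blind forecast of 13.0 kcal/mol for the barrier in electronic energy above the separated molecules at ωB97M-V/def2-TZVP//B3LYP-D3(BJ)/def2-SVP in the gas phase lies 6.4 kcal/mol over the calculated value.

Is that the only number you could quote for this saddle point? Walk through the kinds of energy. Adding zero-point energy gives a barrier of 7.4 kcal/mol in electronic energy with zero-point energy above the separated molecules at ωB97M-V/def2-TZVP//B3LYP-D3(BJ)/def2-SVP in the gas phase. Enthalpy comes next, with a barrier of 7.1 kcal/mol in enthalpy above the separated molecules at ωB97M-V/def2-TZVP//B3LYP-D3(BJ)/def2-SVP in the gas phase. Then you reach free energy, where the computed value is a barrier of 20.2 kcal/mol in free energy (harmonic, 1 atm) above the separated molecules at ωB97M-V/def2-TZVP//B3LYP-D3(BJ)/def2-SVP in the gas phase. With the low modes treated differently, you have a barrier of 21.1 kcal/mol in free energy (low modes after Grimme, 1 atm) above the separated molecules at ωB97M-V/def2-TZVP//B3LYP-D3(BJ)/def2-SVP in the gas phase.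

What about the reference state? The standard state is the fixed pressure or concentration at which every species is counted in a free energy, and for dissolved species it is a fixed molarity. On that footing the harmonic treatment gives a barrier of 18.3 kcal/mol in free energy (harmonic, 1 M) above the separated molecules at ωB97M-V/def2-TZVP//B3LYP-D3(BJ)/def2-SVP in the gas phase. The low-mode treatment gives a barrier of 19.2 kcal/mol in free energy (low modes after Grimme, 1 M) above the separated molecules at ωB97M-V/def2-TZVP//B3LYP-D3(BJ)/def2-SVP in the gas phase.

Where does the count begin? Move the start and you find a barrier of 16.6 kcal/mol in electronic energy above the complex of the two partners at ωB97M-V/def2-TZVP//B3LYP-D3(BJ)/def2-SVP in the gas phase. In free energy the same start gives a barrier of 17.2 kcal/mol in free energy (low modes after Grimme, 1 M) above the complex of the two partners at ωB97M-V/def2-TZVP//B3LYP-D3(BJ)/def2-SVP in the gas phase.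

Counted from the complex of the two partners the barrier in electronic energy at B3LYP-D3(BJ)/def2-SVP in the gas phase is 14.5 kcal/mol higher than counted from the separated molecules. The depth of the complex is no sharp number here: in a double-zeta basis close partners borrow each other's basis functions, and that lowers both the complex and the transition state by a few kcal/mol against the separated molecules.

And where does the step lead? The path ends with a reaction energy of -57.1 kcal/mol in electronic energy between the minima at the two ends of the path at ωB97M-V/def2-TZVP//B3LYP-D3(BJ)/def2-SVP in the gas phase. The geometry method gives a reaction energy of -57.0 kcal/mol in electronic energy between the minima at the two ends of the path at B3LYP-D3(BJ)/def2-SVP in the gas phase. The separated species show a reaction energy of -67.1 kcal/mol in electronic energy between the separate, relaxed molecules of the two sides at ωB97M-V/def2-TZVP//B3LYP-D3(BJ)/def2-SVP in the gas phase.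

The blind forecast of -48.0 kcal/mol for the reaction energy in electronic energy between the separate, relaxed molecules of the two sides at ωB97M-V/def2-TZVP//B3LYP-D3(BJ)/def2-SVP in the gas phase lies 19.1 kcal/mol over the calculated value.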